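We have two bonds to make in `CCC[C:4]#[N+:9][S-:1].CCOC(=O)[C:5]#[CH:3]>>CCC[c:4]1[n:9][s:1][c:5](C(=O)OCC)[cH:3]1`: C4-C3 and S1-C5. None has to break outright. C4-N9 and C3-C5 are triple bonds as drawn on the left, and the two atoms of each pair stay joined in the ring on the right.

As drawn, from left to right, this step is a 1,3-dipolar cycloaddition of a nitrile sulfide to an alkyne.

Let us read the left side slowly, and keep the labels on the board as we go. In `CCC[C:4]#[N+:9][S-:1]` the chain runs from the propyl group through C4 to N9 and on to S1, with a formal positive charge on N9 and a formal negative charge on S1. In `[CH:3]#[C:5]C(=O)OCC` C5 carries the ester group and C3 carries a hydrogen. The ends of the chain are C4 and S1, and the two new bonds join them to C3 and C5: C4 goes with C3, S1 goes with C5.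

Now the right side. The molecule `CCC[c:4]1[cH:3][c:5](C(=O)OCC)[s:1][n:9]1` holds a five-membered ring of one sulfur, one nitrogen and three carbons. Reading round it by labels, we pass S1, C5, C3, C4 and N9, so C3, with its hydrogen, stands between the carbon with the ester group and the carbon with the propyl group.

Two conventions go on the board. The one for energies: unless something else is named, an energy here is an electronic energy at B3LYP-D3(BJ)/def2-SVP in the gas phase, and a barrier is counted from the complex of the two partners. The one for bonds: by bond order is meant the Wiberg bond order in the IAO basis.

With the four atoms C4, C3, S1 and C5 in view, we can start along the path from the reactant end. Where does the transition state lie? The transition state lies at 20% of the stretch of the path in which the bonds change. Judged by how far the bond changes have come, the transition state is early.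

How far apart do C4 and C3 stand at that place, and S1 and C5? At 20% of the stretch of the path in which the bonds change the electronic energy at B3LYP-D3(BJ)/def2-SVP in the gas phase is 12.0 kcal/mol above the complex of the two partners, with C4-C3 at 2.23 Å (bond order 0.25), S1-C5 at 2.86 Å (0.17).

How high is the barrier to that transition state? The calculation gives a barrier in electronic energy above the complex of the two partners at B3LYP-D3(BJ)/def2-SVP in the gas phase that comes to 12.0 kcal/mol. Right beside it stands a barrier in electronic energy above the complex of the two partners at ωB97M-V/def2-TZVP//B3LYP-D3(BJ)/def2-SVP in the gas phase that comes to 14.7 kcal/mol.

How many stages does the path have? The path has a single stage.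

Where along the stretch does each of the new bonds, C4-C3 and S1-C5, reach the midpoint of its change? C4-C3 reaches half of its change at 38% of the stretch of the path in which the bonds change, and S1-C5 reaches half of its change at 53% of that stretch.

What do C4-C3 and S1-C5 look like near the close of the stretch? At 98% of the stretch of the path in which the bonds change the electronic energy at B3LYP-D3(BJ)/def2-SVP in the gas phase is 61.8 kcal/mol below the complex of the two partners, with C4-C3 at 1.46 Å (bond order 1.20), S1-C5 at 1.86 Å (1.08).

At 98% of that stretch the path is not yet at its end: the energy there lies 15.7 kcal/mol above the minimum at the product end of the path. The step as a whole has a reaction energy of -77.5 kcal/mol in electronic energy between the minima at the two ends of the path at B3LYP-D3(BJ)/def2-SVP in the gas phase.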